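Notes to self on the four-membered lactone `C[CH:6]1[O:3][C:1](=O)[CH2:4]1`. Start with what sits where. C6 is a ring carbon that carries a methyl group and one hydrogen, and it is bonded to the ring oxygen O3 and to the methylene carbon C4. C1 is the carbonyl carbon: it holds the carbonyl oxygen outside the ring and is bonded to O3 on one side and to C4 on the other. C4 has two hydrogens and nothing else.

The products are `[CH2:4]=[CH:6]C` and `O=[C:1]=[O:3]`, so the ring has to come apart across two opposite edges. C4-C1 breaks and C6-O3 breaks. The two edges that stay change character as drawn: C6-C4 rises to a double bond and becomes the alkene of propene, and C1-O3 rises to a double bond and gives the second carbonyl of carbon dioxide. The whole step is `C[CH:6]1[O:3][C:1](=O)[CH2:4]1>>C[CH:6]=[CH2:4].O=[C:1]=[O:3]`. At the saddle point the reacting atoms form a ring of four atoms, namely C1, O3, C6 and C4.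

The saddle point and the minima on both sides were optimised at B3LYP-D3(BJ)/def2-SVP; the other levels are single points on those structures. Questions to keep open: how high is the barrier at the level of the optimisation, what does each of the other levels make of it, and which way does each one move the number?

Convention for everything below: energies are given in electronic energy at B3LYP-D3(BJ)/def2-SVP in the gas phase, unless something else is named, and a barrier is counted from the minimum at the reactant end of the path.

Barriers, going from one level to the next: the calculation gives that with the saddle point and the minima on both sides kept as optimised at B3LYP-D3(BJ)/def2-SVP, the barrier in electronic energy above the minimum at the reactant end of the path in the gas phase comes to 37.1 kcal/mol at B3LYP-D3(BJ)/def2-SVP, 37.7 kcal/mol at B3LYP/def2-SVP, 42.3 kcal/mol at M06-2X/def2-TZVP and 41.3 kcal/mol at ωB97M-V/def2-TZVP.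

Next the reaction energies, same order of levels. At the level of the optimisation the calculation gives a reaction energy in electronic energy between the minima at the two ends of the path at B3LYP-D3(BJ)/def2-SVP in the gas phase that comes to -11.3 kcal/mol. With the dispersion term left off it gives a reaction energy in electronic energy between the minima at the two ends of the path at B3LYP/def2-SVP//B3LYP-D3(BJ)/def2-SVP in the gas phase that comes to -11.9 kcal/mol. The third level yields a reaction energy in electronic energy between the minima at the two ends of the path at M06-2X/def2-TZVP//B3LYP-D3(BJ)/def2-SVP in the gas phase that comes to -10.3 kcal/mol. The fourth yields a reaction energy in electronic energy between the minima at the two ends of the path at ωB97M-V/def2-TZVP//B3LYP-D3(BJ)/def2-SVP in the gas phase that comes to -9.3 kcal/mol.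

Now the shifts of the barrier against the level of the optimisation, again in that order. In electronic energy in the gas phase, the change from B3LYP-D3(BJ)/def2-SVP to B3LYP/def2-SVP//B3LYP-D3(BJ)/def2-SVP moves the barrier, counted from the minimum at the reactant end of the path, by 0.6 kcal/mol, which counts as about the same. In electronic energy in the gas phase, the change from B3LYP-D3(BJ)/def2-SVP to M06-2X/def2-TZVP//B3LYP-D3(BJ)/def2-SVP raises the barrier, counted from the minimum at the reactant end of the path, by 5.2 kcal/mol. In electronic energy in the gas phase, the change from B3LYP-D3(BJ)/def2-SVP to ωB97M-V/def2-TZVP//B3LYP-D3(BJ)/def2-SVP raises the barrier, counted from the minimum at the reactant end of the path, by 4.2 kcal/mol.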